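The forecaster saw `c1cc(=O)n2ccc(C#Cc3ccccc3)cc2[n:6]1.[Cl:9][CH2:3]C(NC)=O>>c1(C#Cc2ccccc2)ccn2c(cc[n+:6]([CH2:3]C(=O)NC)c2c1)=O.[Cl-:9]` and reasoned that the separation of charge would be costly. The drawing shows a halide displacement at carbon by a pyridine-type ring nitrogen. The substrate carries N6 in a fused bicyclic ring, and the chloroacetamide carries Cl9 on C3. N6-C3 forms and C3-Cl9 breaks.

What would pay for the charge? The forecaster expected the attraction within the forming ion pair to meet part of the price. It thought N6 unusually rich in electrons, with the bridgehead ring nitrogen pushing density toward it. The forecaster reasoned that the cation would be well delocalized over the bicyclic system and the ring carbonyl group. The phenylethynyl group should help to spread the charge further.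

And the carbon under attack? C3 was thought to be activated by the amide carbonyl next to it. The forecaster expected the amide hydrogen on nitrogen to turn toward the departing chloride and to reduce the penalty for separating charge. The forecaster assumed that the cost of association would be largely paid in the bound pair of partners. The forecaster concluded that these features would bring the barrier down from the cost of the bare separation.

What would the two changing bonds look like? The forecaster expected C3-Cl9 to be stretched at the transition state. It reasoned that the good nucleophile and the activated carbon would make the transition state a little tighter and earlier. The forecaster judged that N6-C3 would be somewhat longer than in simple methyl cases.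

How large is the barrier, then? Both energies and geometries are those of OrbMol v2, which is a neural network potential. Barriers count from the complex of the two partners, in gas-phase free energy (low modes treated after Grimme, at 298 K and 1 atm), except where stated. For the step as drawn the calculation shows a 36.2 kcal/mol barrier. The blind forecast of 23.0 kcal/mol for the barrier proved 13.2 kcal/mol too low. The barrier comes from one starting conformer.

Which way has charge moved between the two partners? GFN2-xTB yielded both the charges and the Wiberg bond orders. The substrate has given up charge at the saddle point, and the chloroacetamide has taken up charge at the transition state.

How much of each bond is present at the saddle point? The computed structure carries N6-C3 with a bond order of 0.42 at the saddle and C3-Cl9 with a bond order of 0.44.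

What of the new bond? It comes out with an N6-C3 separation of 1.48 Å at the product end of the path. Beside it stands N6-C3 measuring 1.93 Å at the transition state. The guess of 2.00 Å for N6-C3 lay 0.07 Å too long.

And the bond to chlorine? The calculation returns C3-Cl9 at 1.79 Å at the reactant end of the path. Next to that comes C3-Cl9 measuring 2.37 Å in the transition structure. The guess of 2.30 Å for C3-Cl9 was 0.07 Å too short. The potential aims to copy ωB97M-V with def2-TZVPD.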